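The forecaster could see the structures, the bonds that change, the level and the medium; it could see no number of the calculation. The step as drawn is `[CH:4]#[N+:1][CH2-:5].O=[N+]([O-])[C:6]1=[CH:9]CCC1>>O=[N+]([O-])[C@@:6]12CCC[C@@H:9]1[CH:4]=[N:1][CH2:5]2`. The step drawn here, read from left to right, is a 1,3-dipolar cycloaddition of a nitrile ylide to an alkene. Partner A is `[CH:4]#[N+:1][CH2-:5]`, which bears N1, C4 and C5, and partner B is `O=[N+]([O-])[C:6]1=[CH:9]CCC1`, which bears C6 and C9.

In partner A, C4 carries a triple bond to N1, and N1 is joined to C5, a methylene end with a formal negative charge. N1 bears a formal positive charge. Partner B is a five-membered carbon ring with one double bond and one nitro group. Its double bond joins C6 to C9, and the nitro group stands on C6. Two bonds form, C4-C9 and C5-C6, while N1-C4 drops to a double bond and C9-C6 drops to a single bond. The product holds two five-membered rings that share one bond.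

From these structures the forecaster reasoned that partner A should act as an electron-rich dipole with a filled frontier orbital high in energy. It reasoned that C4 should have carbene-like character and should reach toward an electrophile. The forecaster argued that partner B should be electron-poor and should have its empty orbital concentrated on C9. The forecaster expected the attack of C4 on C9 to be the main interaction, so C4-C9 should be the short contact. C5-C6 should stay much longer because it must close onto the substituted carbon that bears the nitro group. The forecaster judged that a small orbital gap between the partners should make the barrier low. The forecaster concluded that the transition state should be early and should resemble the reactants.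

What follows is free energy (low modes after Grimme, 1 atm) at ωB97M-V/def2-TZVP on geometries from B3LYP-D3(BJ)/def2-SVP in the gas phase, with each barrier counted from the complex of the two partners, wherever nothing else is named. Along the path the bonds change in one stage. How high does the saddle point stand? In the calculation, on the geometries optimised at B3LYP-D3(BJ)/def2-SVP, the saddle point's and those of the minima on both sides, the barrier in free energy (low modes after Grimme, 1 atm) above the complex of the two partners in the gas phase comes to 6.0 kcal/mol at B3LYP-D3(BJ)/def2-SVP, 7.5 kcal/mol at B3LYP/6-31G(d), 5.3 kcal/mol at B3LYP-D3(BJ)/6-31G(d), 8.7 kcal/mol at ωB97X-D/def2-TZVP and 8.0 kcal/mol at ωB97M-V/def2-TZVP. The blind forecast of 9.0 kcal/mol for the barrier in free energy (low modes after Grimme, 1 atm) above the complex of the two partners at ωB97M-V/def2-TZVP//B3LYP-D3(BJ)/def2-SVP in the gas phase lies 1.0 kcal/mol over the calculated value and counts as a hit. The step as a whole comes with a reaction energy of -65.4 kcal/mol in free energy (low modes after Grimme, 1 atm) between the minima at the two ends of the path at ωB97M-V/def2-TZVP//B3LYP-D3(BJ)/def2-SVP in the gas phase.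

What do the two new contacts look like at the saddle point? The optimised structure has C4-C9 at 2.27 Å at the transition state. The forecast of 2.20 Å for C4-C9 is 0.07 Å shorter than the calculated value and counts as a hit. For the other contact the same structure has C5-C6 at 2.74 Å. The forecast of 2.70 Å for C5-C6 is 0.04 Å shorter than the calculated value and counts as a hit. The ring-closed minimum has C4-C9 at 1.51 Å at the product end of the path and C5-C6 at 1.57 Å.

Each partner pays for reaching the geometry of the saddle point, and the electronic distortion energy of partner A at B3LYP-D3(BJ)/def2-SVP in the gas phase, 6.3 kcal/mol, is larger than that of partner B, 4.8 kcal/mol. Set against this stands an electronic interaction energy of -14.4 kcal/mol between the two distorted partners at the transition state at B3LYP-D3(BJ)/def2-SVP in the gas phase.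

The bond orders are of Wiberg's kind, in the IAO basis and the charges are IAO charges, at B3LYP-D3(BJ)/def2-SVP. Partner A shows a charge of -0.21 e on C4 at the reactant end of the path and a charge of -0.09 e on C4 at the transition state. Its other carbon end shows a charge of -0.27 e on C5 at the reactant end of the path and a charge of -0.22 e on C5 at the transition state. In partner B the path shows a charge of -0.07 e on C9 at the reactant end of the path and a charge of -0.09 e on C9 at the transition state. The neighbouring carbon has a charge of 0.02 e on C6 at the reactant end of the path and a charge of -0.02 e on C6 at the transition state.

Within the partners, the structure has a C9-C6 bond order of 1.53 alongside an N1-C5 bond order of 1.55. Between them it has a C4-C9 bond order of 0.29 and a C5-C6 bond order of 0.13. How far have the new bonds come? C4-C9 has covered 27% of the way to its product bond order, and C5-C6 has covered 13% of the way to its product bond order. On average the two forming bonds stand at 20% of their change in bond order, with a synchronicity of 0.64 at the transition state. As for the position of the saddle point along the path, the blind forecast that the transition state would be early holds: the saddle point is early.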